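How much does the computed barrier of this step depend on the kind of calculation, and what do I allow on a next step of its kind?

Start with what the drawing puts around the reacting atoms: `COC(=O)Oc1cc[c:2]([N:9]=[N+:3]=[N-:7])[n:5]c1>>COC(=O)Oc1cc[c:2]2[n:9][n:3][n:7][n:5]2c1`. The reactant is a pyridine ring with two substituents. C2 carries the azide group through N9, and the ring nitrogen N5 is bonded directly to C2. The azide chain runs from N9 through N3 to N7, with a formal positive charge on N3 and a formal negative charge on the terminal N7. On the ring carbon para to C2 sits a methyl carbonate group, joined through its oxygen. N5 bears no substituent, only its two ring bonds.

As drawn, from left to right, this step is an azide-tetrazole ring closure.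

The one new bond is N5-N7: the terminal nitrogen of the azide group closes onto the ring nitrogen. C2-N9 gains double-bond character. The product has a new five-membered ring of four nitrogens and one carbon, fused to the six-membered ring along the bond between C2 and N5. N5 now bears three bonds, and the formal charges of the azide group are gone.

Both barriers are electronic energies in the gas phase, counted from the reactant at its lowest located minimum, on geometries from B3LYP-D3(BJ)/def2-SVP.

The barrier of this step: 24.2 kcal/mol at M06-2X/def2-TZVP; 20.6 kcal/mol at ωB97M-V/def2-TZVP; the move, -3.6 kcal/mol.

Computed alike, 430 steps of its class show a median move of -3.4 kcal/mol; eight of ten of those steps lie between -3.6 kcal/mol and -2.9 kcal/mol: this step lies at the lower edge of that span.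

On a next step computed alike the M06-2X/def2-TZVP barrier and the class's median together estimate the barrier that ωB97M-V/def2-TZVP would give, allowance 0.5 kcal/mol: for eight of ten or more of the counted steps the allowance was enough.

If nothing is added, this step's barrier at M06-2X/def2-TZVP is 3.6 kcal/mol off the one at ωB97M-V/def2-TZVP; adding the median gives 20.8 kcal/mol and leaves 0.2 kcal/mol: within the allowance.

This step is itself among the 430 steps counted.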